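`C=C[C:1]#[N+:9][O-:3].COC(=O)[C:6](SC)=[CH2:5]`

Two bonds have to be made in this case, C1-C6 and O3-C5, and none is broken outright. The partners are `C=C[C:1]#[N+:9][O-:3]`, in which C1 is triply bonded to N9 and N9 carries the oxide oxygen O3, and `COC(=O)[C:6](SC)=[CH2:5]`, in which C6 bears both a methylthio group and a methyl ester group while C5 is an unsubstituted methylene end. In the product `C=C[C:1]1=[N:9][O:3][CH2:5][C@@:6]1(SC)C(=O)OC` the atoms C1, N9, O3, C5 and C6 make up a five-membered ring. As drawn, C1-N9 drops to a double bond and C6-C5 drops to a single bond. The vinyl group on C1 is carried through unchanged, and C6 becomes a quaternary stereocentre.

The drawn structures leave several matters open. Do the two new bonds change together or one after the other? Where on the path does the transition state lie? How high is the barrier, and how does it depend on the level of theory?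

Two conventions are needed for what comes next. On the bonding measures, by bond order is meant the Wiberg bond order in the IAO basis, by charge the IAO charge. On the energies, unless something else is named, an energy here is an electronic energy at B3LYP-D3(BJ)/def2-SVP in the gas phase, and a barrier is counted from the complex of the two partners.

The path is taken from the reactant end. What there is to look at on the climb is the pair of contacts between the partners, carbon to carbon at the substituted end of the alkene and oxygen to carbon at its methylene end. In the calculation, at 25% of the stretch of the path in which the bonds change the electronic energy at B3LYP-D3(BJ)/def2-SVP in the gas phase is 13.3 kcal/mol above the complex of the two partners, with C1-C6 at 2.41 Å (bond order 0.13), O3-C5 at 2.27 Å (0.18).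

The position of the saddle point comes next, and the transition state comes at 41% of the stretch of the path in which the bonds change. The reacting atoms form a ring of five atoms there, with the ester carbonyl group s-trans to the reacting C6-C5 double bond. The climb to this point comes out as a 15.5 kcal/mol barrier in electronic energy above the complex of the two partners at B3LYP-D3(BJ)/def2-SVP in the gas phase. A single-point evaluation on the same geometries yields a 17.4 kcal/mol barrier in electronic energy above the complex of the two partners at ωB97M-V/def2-TZVP//B3LYP-D3(BJ)/def2-SVP in the gas phase.

Beyond the saddle point, the thing to look at is the same pair of contacts near the product end, where the ring of the drawn product is being completed. Computed for that region, at 98% of the stretch of the path in which the bonds change the electronic energy at B3LYP-D3(BJ)/def2-SVP in the gas phase is 20.7 kcal/mol below the complex of the two partners, with C1-C6 at 1.63 Å (bond order 0.89), O3-C5 at 1.54 Å (0.88).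

There remains the question of sequence between the two new bonds, and on this the analysis of the whole path is explicit: along the path O3-C5 and C1-C6 change together.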